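On seeing `C(=O)(C)OCC1C(O[C@]23C[C@@](C)(CCC(=O)[C@](C)(O3)C[C@@H](C=12)OC(C)=O)[OH:4])=O.O=[C:1]([n+:9]1ccc(N(C)C)cc1)C.CC(C([O-:3])=O)C>>C[C@]1(CCC(=O)[C@]2(C[C@@H](C3[C@](O2)(OC(=O)C=3COC(C)=O)C1)OC(C)=O)C)[O:4][C:1](=O)C.C(C([OH:3])=O)(C)C.c1c[n:9]ccc1N(C)C` the forecaster thought of O4 attacking the acetyl carbon C1, with the isobutyrate as the base that should remove H4.

In kind, the step is an acyl transfer from an acyl pyridinium ion to an alcohol, with a carboxylate taking the proton.

The forecaster was shown the drawings, the changing bonds, the method and the questions, and no number.

How high should the barrier be? The forecaster pictured a tight ion pair in the gas phase, with the carboxylate against the positively charged acetyl dimethylaminopyridinium. The forecaster reasoned that part of that electrostatic stabilisation would be given up, and that the cost would stay moderate because the charges would also be neutralised. The dimethylamino group was thought to temper the electrophilicity of C1, though the acetyl group should remain strongly activated. The tertiary carbinol centre in its polycyclic framework should hinder approach to C1. The forecaster concluded that the barrier would lie above that of a simple unhindered alcohol.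

What should the transition state look like? The forecaster reasoned that the alkoxide-like oxygen would need strong basic assistance to bond to C1. It expected H4 to be mostly transferred to O3. The forecaster judged that O4-C1 would be partly formed and within bonding range. It reasoned that the tertiary nucleophile and the highly reactive acyl donor would favour a fairly early approach of the heavy atoms.

Now the energies. A neural network potential named OrbMol v2 produced both energies and geometries. The potential was built to copy ωB97M-V with def2-TZVPD. A small network taught on like steps at the potential's target DFT level adjusted the electronic energies and left the geometries unchanged. Numbers mean gas-phase electronic energy, counted from the reactant-side minimum; at the start of the path the molecules lie together as a single complex.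

The step as a whole comes to an energy change of -17.5 kcal/mol between the minima at either end, with the products still together as one complex. The climb comes out as a barrier of 9.1 kcal/mol. The blind guess of 14.0 kcal/mol for the barrier proved 4.9 kcal/mol too high. Just one starting arrangement and conformer of the partners was followed.

What of the carbon-oxygen bond that forms? The bond orders are of Wiberg's kind, taken from GFN2-xTB. Two lengths frame this contact: O4-C1 at 1.36 Å at the path's end and O4-C1 at 1.95 Å at the saddle. The forecast of 1.75 Å for O4-C1 came out 0.20 Å too short. The computed structure gives this contact a bond order of 0.34 for O4-C1.

What of the bonds that break, C1-N9 and O4-H4? The bond to the pyridine nitrogen pairs C1-N9 at 1.47 Å in the path's first minimum with C1-N9 measuring 1.54 Å in the transition structure. The bond from the hydroxyl oxygen to its hydrogen pairs O4-H4 at 1.00 Å in the path's first minimum with O4-H4 at 1.23 Å at the saddle. The optimised structure carries a bond order of 0.80 for C1-N9 and a bond order of 0.38 for O4-H4.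

And the bond that H4 forms to the carboxylate oxygen O3? The two atoms share a bond order of 0.45 for H4-O3. The lengths for this contact are H4-O3 at 0.98 Å at the product end and H4-O3 at 1.19 Å in the transition state. The guess of 1.15 Å for H4-O3 proved 0.04 Å too short. Zero-point energy is missing from the electronic energies, and a hydrogen moves in this step. At the end of this path the pyridine has left the carbon; a shallow tetrahedral adduct on the way is not ruled out at the reference level.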